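Every bond stays in place on both sides of this step, and start and end share the same drawing: `n1(-c2nc(cc(n2)[NH:6][C@H:8]2[CH2:3][CH2:7][C@H:4]([CH2:2][CH2:1]2)[F:5])C)nc(cc1C)C`. Both geometries and energies were obtained with OrbMol v2, a neural network potential. The moving part is the saturated ring C8-C3-C7-C4-C2-C1, closed by the bond from C1 back to C8. The step is a cyclohexane ring moving out of its chair. C8 carries N6, the amino nitrogen that links the ring to a pyrimidine bearing a methyl group and a dimethylpyrazole attached through a ring nitrogen. C4, across the ring from C8, carries F5. The remaining ring carbons, C1, C2, C3 and C7, are methylene groups, and the pyrimidine, the pyrazole and their methyl groups all lie outside the moving part. The drawing fixes the configuration at C8 and C4 yet leaves the shape of the ring open. Which way do N6 and F5 point at the start? In the chair, N6 on C8 is axial and F5 on C4 is equatorial. The path starts from this chair, which need not be the lower one. Where does the ring go from there, and how deep does its puckering run along the way? A chair stands at the start and a twist-boat at the end. The ring's puckering amplitude goes from 0.57 Å in the chair to 0.56 Å at the top of the barrier and to 0.74 Å in the twist-boat. What does this motion cost? Numbers mean gas-phase electronic energy, counted from the starting minimum. The ring makes a climb of 8.9 kcal/mol to the saddle point. The path began from a single starting conformer. Where does the end form lie against the start, and what barrier guards its return? Counted from the start, the final form is 3.2 kcal/mol higher. The form at the end of the step sits behind a return barrier of 5.7 kcal/mol. The potential was trained to match ωB97M-V/def2-TZVPD. Throughout the motion, C8 and C4 keep their configuration and both substituents stay attached to the ring as drawn. The step ends before the other chair, which was left out.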